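Student: How high is the barrier for the allyl shift in `[CH2:6]=[CH:12][CH2:3][O:10][c:5]1[cH:9][cH:8][c:11](C(F)(F)F)[cH:7][cH:1]1`, and how does the number move when the level of theory changes?

Tutor: Start with the ring of atoms in which the bonds change. Follow the chain O10, C3, C12, C6 of the allyl ether, then go on to the ring carbon C9 and to C5, which carries O10. These six atoms close a ring at the saddle point, and its shape there is a chair. With labels, the reactant is `FC(F)(F)[c:11]1[cH:8][cH:9][c:5]([O:10][CH2:3][CH:12]=[CH2:6])[cH:1][cH:7]1` and the product is `FC(F)(F)[C:11]1=[CH:8][C@@H:9]([CH2:6][CH:12]=[CH2:3])[C:5](=[O:10])[CH:1]=[CH:7]1`. Read the drawn structures side by side. C9-C6 forms. O10-C3 breaks. C5-O10 rises to a double bond, and so does C3-C12, while C12-C6 drops to a single bond. The allyl group ends up turned round, bound to the ring through C6, with C3 as its free methylene end. C9 now carries four single bonds, and the ring carbon C11 keeps its trifluoromethyl group.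

Now the energies. The convention comes once: barriers are counted from the reactant at its lowest located minimum; unless something else is named they are given in electronic energy, in the gas phase, at B3LYP-D3(BJ)/def2-SVP. The saddle point and the minima on both sides were optimised at that level alone, and every other level is a single point on those geometries. What does each change of level do to the barrier?

Keep the method and change the basis set: going from B3LYP-D3(BJ)/def2-SVP to B3LYP-D3(BJ)/def2-TZVP//B3LYP-D3(BJ)/def2-SVP, in electronic energy in the gas phase, lowers the barrier, counted from the reactant at its lowest located minimum, by 2.1 kcal/mol. Go back to the starting basis set and change the method: going from B3LYP-D3(BJ)/def2-SVP to M06-2X/def2-SVP//B3LYP-D3(BJ)/def2-SVP, in electronic energy in the gas phase, raises the barrier, counted from the reactant at its lowest located minimum, by 9.3 kcal/mol. Another method with that basis set: going from B3LYP-D3(BJ)/def2-SVP to ωB97M-V/def2-SVP//B3LYP-D3(BJ)/def2-SVP, in electronic energy in the gas phase, raises the barrier, counted from the reactant at its lowest located minimum, by 8.3 kcal/mol. Then that method with the other basis set: going from B3LYP-D3(BJ)/def2-SVP to ωB97M-V/def2-TZVP//B3LYP-D3(BJ)/def2-SVP, in electronic energy in the gas phase, raises the barrier, counted from the reactant at its lowest located minimum, by 5.7 kcal/mol. The remaining level: going from B3LYP-D3(BJ)/def2-SVP to ωB97X-D/def2-TZVP//B3LYP-D3(BJ)/def2-SVP, in electronic energy in the gas phase, raises the barrier, counted from the reactant at its lowest located minimum, by 5.7 kcal/mol.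

So how high is the barrier itself at each of them? In the same order of levels, with the saddle point and the minima on both sides kept as optimised at B3LYP-D3(BJ)/def2-SVP, the barrier in electronic energy above the reactant at its lowest located minimum in the gas phase comes to 35.0 kcal/mol at B3LYP-D3(BJ)/def2-SVP, 32.9 kcal/mol at B3LYP-D3(BJ)/def2-TZVP, 44.3 kcal/mol at M06-2X/def2-SVP, 43.4 kcal/mol at ωB97M-V/def2-SVP, 40.7 kcal/mol at ωB97M-V/def2-TZVP and 40.7 kcal/mol at ωB97X-D/def2-TZVP.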